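For the step `FC(F)(F)[c:1]1[n:4][n:7][n:6](C2CC2)[n:2]1>>FC(F)(F)[C:1]#[N+:2][N-:6]C1CC1.[N:4]#[N:7]`, at which point of its path does the saddle point lie, and where does that place the step among others of its class?

The bonds to be broken are C1-N4 and N6-N7, and these two are the only bonds that break. No bond forms between atoms that were apart in the reactant. The links C1-N2, N2-N6 and N4-N7 are all present in the ring on the left, and all three remain in the products, each with a changed bond order.

The step drawn here, read from left to right, is a loss of dinitrogen from a 2,5-disubstituted tetrazole to a nitrile imine.

The reactant is a tetrazole, a five-membered ring of one carbon and four nitrogens. Going round the ring from the carbon, the atoms run C1, N4, N7, N6, N2, and N2 is bonded back to C1. Two of these ring atoms carry a substituent. C1 bears a trifluoromethyl group, and N6 bears a cyclopropyl group. The cyclopropyl group is a three-membered ring of carbon atoms, attached through one of them. N2, N4 and N7 carry no substituent. N2 stands between the two substituted atoms, bonded to both. N4 is the neighbour of C1 on the other side, and N7 is the neighbour of N6.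

C1-N4 breaks and N6-N7 breaks, which cuts the ring in two places and divides it into two fragments. One molecule therefore gives two. The pair N4 and N7 leaves as dinitrogen, drawn with a triple bond between them. The other three ring atoms make up the open chain C1, N2, N6 of the second product. In that product C1-N2 is drawn as a triple bond, N2 has a formal positive charge and N6 has a formal negative charge. The trifluoromethyl group is still on C1 in the product, and the cyclopropyl group is still on N6. No bond inside either group stands among the bonds that change, and each group keeps its own link to the chain.

A bond's progress is the share made of its change in Wiberg bond order from end to end of the path; the energies, electronic, in the gas phase, at B3LYP-D3(BJ)/def2-SVP, count from the minimum at the reactant end of the path. This step's barrier is 43.9 kcal/mol and its reaction energy +22.6 kcal/mol. The saddle point has C1-N4 at 1.78 Å (bond order 0.53) and N6-N7 at 2.31 Å (bond order 0.24). At the saddle point the two breaking bonds have come 72% of their way on the mean; its class, 74 steps computed alike, has a median of 68%, with eight of ten from 67% to 71%: this step lies at the upper edge of that span, within a point of its end. Of these steps the half with a reaction energy of +20.4 kcal/mol or under has its saddle points at a median of 68%, the other half at 69%: within a point of each other: in this class the two halves do not part; this step is of the more uphill half. Three classes computed alike, in the order of their median reaction energies, each with that median and with the median of how far the bonds have come at its saddle points: 46 steps of the kind a 1,3-dipolar cycloaddition of a nitrile ylide to an alkyne: -91.5 kcal/mol, 16%; 251 steps of the kind a [2+2] cycloaddition of two ketenes to a 4-alkylidene beta-lactone (the diketene type): -30.8 kcal/mol, 33%; this step's own class, 74 steps: +20.4 kcal/mol, 68%. Eight of ten or more of the steps of this step's class keep within 3 points of its median; allow for as much on a next step of the class.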